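Four bonds are at stake in `COC[C@@H:1]1[CH:2]=[C:3](C)[O:4]1>>COC/[CH:1]=[CH:2]\[C:3](C)=[O:4]`: O4-C1, O4-C3, C2-C1 and C3-C2. As drawn, from left to right, this step is a four-electron ring opening of a 2H-oxete.

The reactant is a ring of four atoms, C1, C2, C3 and O4. O4 closes this ring, joined to C3 on one side and to C1 on the other. C2 and C3 share the one double bond of the ring, and C1 is its saturated carbon. The product has no ring: it is an open chain with a ketone carbonyl at C3 and a carbon-carbon double bond between C1 and C2. Reactant and product hold the same atoms.

The account of the bonds is short. O4-C1 breaks. No pair of atoms that is unbonded in the reactant is bonded in the product. O4-C3 rises to a double bond, the carbonyl of the ketone. C2-C1 rises to a double bond. C3-C2 drops to a single bond. The ring has four bonds, and all four stand on this list. Passing from C1 through C2 and C3 to O4, the drawn bonds of the reactant run single, double, single; in the product the same three run double, single, double.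

The groups on these atoms are few. C1 bears one hydrogen and a methoxymethyl group, whose methylene joins C1 to the methoxy oxygen. That oxygen stands one carbon away from C1, and none of its bonds is among the four. C1 is the one stereocentre of the reactant, drawn with a defined configuration. In the product C1 still bears its hydrogen and the methoxymethyl group, and it is no longer a stereocentre. The product carries a defined double bond, drawn with the methoxymethyl group and C3 cis across C1-C2. C2 bears one hydrogen in both structures. C3 bears a methyl group, which in the product is the methyl group of the ketone. O4 bears nothing beyond its bonds to C1 and C3 in the reactant, and in the product it is the carbonyl oxygen.

The two drawn ends leave one question open: between them, how far has the breaking of O4-C1 come at the saddle point?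

Counted from the minimum at the reactant end of the path, the energies are electronic, at B3LYP-D3(BJ)/def2-SVP in the gas phase; how far a bond has come is measured by the share made of its change in Wiberg bond order from end to end of the path. 27.6 kcal/mol up to the saddle point, -23.1 kcal/mol from end to end of the path. The saddle point in numbers: O4-C1 2.02 Å (bond order 0.48). There the breaking bond has come 50% of its way; in its class, 209 steps computed alike, the median is 48% and eight of ten lie between 45% and 57%: this step lies inside that span. These steps split at their median reaction energy, -27.6 kcal/mol: the more downhill half has its saddle points at a median of 48%, the other half at 50%: in this class the two halves do not part clearly; this step is of the less downhill half. Beside two other classes computed alike, from the most downhill on, each with its median reaction energy and the median of how far the bonds have come at its saddle points: 3,848 steps of the kind a Diels-Alder reaction: -34.9 kcal/mol, 35%; this step's own class, 209 steps: -27.6 kcal/mol, 48%; 143 steps of the kind a [2+2] cycloreversion of a beta-lactone to a ketene and a carbonyl compound: +25.4 kcal/mol, 62%.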